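Notes to self on a methyl-plus-hydrogen transfer to diazene. What the forecaster could see: the two reactants `N[CH:4]([OH:5])[CH3:3]` and `[H]/[N:9]=[N:1]\[H]`, the two products `[NH2:9][NH:1][CH3:3]` and `N[CH:4]=[O:5]`, the list of changing bonds, and the method. What it could not see: any length, bond order, charge or energy from the calculation.

Reading the drawn structures myself. In the reactants C4 carries an amino group, the hydroxyl group made of O5 and H5, and the methyl carbon C3. The other reactant has a double bond between N1 and N9. In the products the methyl carbon sits on N1 and the former H5 sits on N9. That means C3-N1 forms and N9-H5 forms, while C3-C4 breaks and H5-O5 breaks. C4-O5 rises to a double bond, and N1-N9 drops to a single bond. The six reacting atoms make a ring at the transition state.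

Now the forecast. The forecaster reasoned that handing over a saturated carbon should cost a great deal, since the methyl group would have to flatten between its old and its new partner. It expected the formation of a carbonyl group and the consumption of a high-energy diazene to pull the barrier somewhat down. For C3-C4 the forecaster pictured a roughly half-broken bond. It thought that the hydrogen transfer would run slightly ahead of the heavy atoms, so that N9-H5 should be quite short with the oxygen keeping only a weak grip on H5. The forecaster judged that making and breaking would both be partly done and neither finished, and it concluded that the transition state should be central.

The saddle point and the energies are the RGD1 data set's: electronic energies at B3LYP-D3/TZVP in the gas phase, each side as the set optimised it, each molecule on its own. The set assigned the saddle point to this reaction with a trained classifier and reports no path followed from it at a DFT level. Bond orders (Wiberg, IAO basis) and IAO charges are ours, at B3LYP-D3(BJ)/def2-SVP on the set's geometries.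

Geometry of the ring comes next in these notes. The saddle point shows lengths of 1.37 Å for N9-H5 and 2.40 Å for C3-N1 and 1.12 Å for H5-O5 and 2.32 Å for C3-C4 at the transition state. On the two breaking bonds: the bond order of H5-O5 at the transition state, 0.51, is larger than that of C3-C4, 0.35. On the two forming bonds: the bond order of N9-H5 at the transition state, 0.37, and that of C3-N1, 0.33, are about the same. On the shares of change: C3-C4 stands at 65% of its change in bond order at the transition state, and H5-O5 stands at 42% of its change in bond order. The guess that the hydrogen transfer would run ahead did not hold: H5-O5 lags behind C3-C4, and H5 is still bound more to O5 than to N9. For the four bonds as a group, the four forming and breaking bonds have made 45% of their change in bond order on average. The calculation also gives a synchronicity of 0.85 at the transition state. The migrating carbon carries a charge of -0.59 e on C3 at the transition state, and its old partner has a charge of 0.28 e on C4.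

Then the energies. The calculation gives a barrier of 52.1 kcal/mol above the separate reactants. Between the two sides it gives a reaction energy of -25.6 kcal/mol. For the way back it gives a reverse barrier of 77.6 kcal/mol above the separate products.

Verdicts, item by item. On the height: the blind forecast of 50.0 kcal/mol for the barrier lies 2.1 kcal/mol under the calculated value. On the hydrogen's new bond: the blind forecast of 1.25 Å for N9-H5 at the transition state is 0.12 Å shorter than the calculated value and counts as a hit. On the carbon-carbon bond: the forecast of 2.15 Å for C3-C4 is 0.17 Å shorter than the calculated value. On the position of the saddle point: the blind forecast that the transition state would be central holds: the saddle point is central. A second calculation, at the more reliable ωB97M-V/def2-TZVP//B3LYP-D3(BJ)/def2-SVP and with each molecule at its lowest located minimum, gives this step a forward barrier of 63.7 kcal/mol.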